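A: The forecaster could see the structures, the bonds that change, the level and the medium. It could see no number of the calculation.

B: Then give me the step as drawn.

A: The reaction: `C1(c2n3cc(sc3n[c:5]2[Cl:8])Cl)C(=C(NC(C)=C1C(=O)OC)C)C(=O)OC.[NH2:4]CCC>>C(C)C[NH2+:4][c:5]1c(C2C(=C(NC(=C2C(OC)=O)C)C)C(OC)=O)n2c(sc(c2)Cl)n1.[Cl-:8]`

B: Which bonds change?

A: C5-N4 forms and C5-Cl8 breaks. The product side carries a positive charge on N4, next to a chloride ion. The substrate also carries two ester groups and a second chlorine, and these stay untouched. The change drawn is an attack by a neutral amine at a chlorine-bearing heteroaryl carbon.

B: What did the forecaster make of the charges in the gas phase?

A: The forecaster reasoned that two neutral molecules must separate charge here. It expected only the attraction within the developing ion pair to offset that cost.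

B: And the ring that takes the attack?

A: The forecaster judged the ring a poor electrophile. It expected little help from the ester groups behind their saturated ring carbon. It thought the ring imine nitrogen next to C5 the main activator.

B: Did it allow for an intermediate?

A: The forecaster thought a stable addition intermediate unlikely in the gas phase. It expected chloride loss to accompany nitrogen attack because the ring could not hold the charge. It pictured N4 substantially bonded at the saddle point and the carbon-chlorine bond clearly stretched. It also expected a further free-energy cost for bringing two molecules together.

B: Now the calculation. How high is the climb?

A: OrbMol v2 (a neural network potential) gave both energies and geometries. On energies, values are gas-phase free energy (298 K and 1 atm, low modes after Grimme), counted from the isolated molecules. The step comes out with a barrier of 49.1 kcal/mol. The blind guess of 48.0 kcal/mol for the barrier lay 1.1 kcal/mol too low. The barrier rests on a single initial conformer.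

B: How far have the two bonds changed at the saddle point?

A: Wiberg bond orders and charges are from GFN2-xTB. The calculation assigns a bond order of 0.50 for C5-N4 at the saddle point and a bond order of 0.69 for C5-Cl8.

B: Take the breaking bond in ångströms.

A: The optimised structures have C5-Cl8 of length 1.72 Å at the reactant end of the path and a C5-Cl8 distance of 1.99 Å in the transition structure. The guess of 2.25 Å for C5-Cl8 came out 0.26 Å too long.

B: And the forming bond?

A: Here the computed geometries give C5-N4 measuring 1.45 Å at the path's product end and a C5-N4 distance of 1.79 Å at the transition state. The forecast of 1.64 Å for C5-N4 turned out 0.15 Å too short. The potential imitates ωB97M-V in def2-TZVPD. One shift fitted to DFT on similar steps lowered the energy of the saddle point by three tenths of a kcal/mol.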